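`N[C:5](=O)[CH2:2][NH:4][CH:9]=O`

On the left, the methylene carbon C2 carries the carbonyl carbon C5 of an amide group, and C5 keeps its amino group and its oxygen throughout. The other neighbour of C2 is N4, which bears one hydrogen and the formyl carbon C9. The reaction as drawn is `N[C:5](=O)[CH2:2][NH:4][CH:9]=O>>N[C:5](=O)[NH:4][CH2:2][CH:9]=O`. On the right, C5 sits on N4 and C9 sits on C2, so the amide group and the formyl group have traded places across the central bond. C2-C5 breaks, N4-C9 breaks, C2-C9 forms and N4-C5 forms, all in the same step, and at the transition state the reacting atoms form a ring of four atoms.

The forecaster reasoned that the barrier would be paid for by the four-centre arrangement and by the loss of amide conjugation at the saddle point. It argued that neither carbonyl carbon would stabilise a developing charge well.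

The forecaster reasoned that the lone pair of N4 would begin the exchange by attacking C5, since that attack should be more accessible than C2 reaching for C9. It reasoned that the formyl transfer would have to wait for a developed N4-C5 bond and for carbanion-like character on C2. N4-C5 was therefore expected to change before N4-C9.

The path was expected to run in two stages through a single saddle point, with a phase bridged by the amide carbon and then the formyl transfer. The forecaster thought the transition state should sit near the middle of the path because the exchange should be nearly thermoneutral in character.

Two conventions come in here. Energies are given in electronic energy at B3LYP-D3(BJ)/def2-SVP in the gas phase, unless something else is named, and a barrier is counted from the minimum at the reactant end of the path. The bond orders are of Wiberg's kind, in the IAO basis.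

The atoms to watch at the opening of the stretch are N4 and C5. In the calculation, at 2% of the stretch of the path in which the bonds change the electronic energy at B3LYP-D3(BJ)/def2-SVP in the gas phase is 49.1 kcal/mol above the minimum at the reactant end of the path, with C2-C9 at 2.51 Å (bond order 0.01), N4-C5 at 1.94 Å (0.15), C2-C5 at 1.54 Å (0.92), N4-C9 at 1.37 Å (1.14).

Where does the transition state lie? The transition state comes at 25% of the stretch of the path in which the bonds change. The blind forecast that the transition state would be central holds: judged by how far the bond changes have come at the transition state, 40% on average (under 40% early, over 60% late), the transition state is central; the per cent of the stretch says where it lies on the way, which is another measure.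

How high is the transition state? The climb comes out as a barrier of 93.7 kcal/mol in electronic energy above the minimum at the reactant end of the path at ωB97M-V/def2-TZVP//B3LYP-D3(BJ)/def2-SVP in the gas phase. Beside it stands a barrier of 95.0 kcal/mol in electronic energy above the minimum at the reactant end of the path at B3LYP-D3(BJ)/def2-SVP in the gas phase. The blind forecast of 63.0 kcal/mol for the barrier in electronic energy above the minimum at the reactant end of the path at B3LYP-D3(BJ)/def2-SVP in the gas phase came out 32.0 kcal/mol too low.

Do the bonds change together or one after the other? The blind forecast that N4-C5 would change before N4-C9 along the path holds: along the path N4-C9 lags behind N4-C5. In the calculation's course, N4-C5 is half changed at 18% of the stretch of the path in which the bonds change, and N4-C9 is half changed at 81% of that stretch. Along the path N4-C9 lags behind C2-C5.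

As for the shape of the whole path, the blind forecast that the path would run in two stages holds: the path runs in two stages through a single transition state, with no minimum between them.

The bonds to watch now are C2-C9 and N4-C9. At 99% of the stretch of the path in which the bonds change the electronic energy at B3LYP-D3(BJ)/def2-SVP in the gas phase is 30.1 kcal/mol above the minimum at the reactant end of the path, with C2-C9 at 1.50 Å (bond order 0.97), N4-C5 at 1.41 Å (1.02), C2-C5 at 2.54 Å (0.00), N4-C9 at 1.93 Å (0.24). At 99% of that stretch the path is not yet at its end: the energy there lies 17.5 kcal/mol above the minimum at the product end of the path. The calculation gives a 12.6 kcal/mol reaction energy in electronic energy between the minima at the two ends of the path at B3LYP-D3(BJ)/def2-SVP in the gas phase. At this level and between these minima, the exchange is more uphill than the nearly thermoneutral one that the forecaster expected.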